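What happens at the reacting atoms of this step, and how far does its barrier depend on the kind of calculation used?

Start with what sits on the reacting atoms in `CC(C)(c1cc(F)cc(F)c1)[CH:8]=[O+:1][BH3-:5]>>CC(C)(c1cc(F)cc(F)c1)[CH2:8][O:1][BH2:5]`: C8 carries one hydrogen and a carbon with no hydrogen of its own, and O1 carries B5, which holds three hydrogens, H5 among them. As drawn, from left to right, this step is a hydride shift from boron to carbon in the Lewis adduct of a borane and a carbonyl compound.

That neighbouring carbon holds two methyl groups and a phenyl ring, and the ring has a fluorine atom at each of its two meta positions. These groups stay where they are through the step: the whole change lies in the four named atoms. In the reactant, C8 and O1 share a double bond, O1 carries a formal positive charge and B5 a formal negative charge. B5 and C8 are both bonded to O1, so H5 has to pass from one neighbour of O1 to the other, and O1 stays bonded to both. Two of the changes involve H5: the B5-H5 bond breaks, and a new H5-C8 bond forms. The C8-O1 bond drops to a single bond. The B5-O1 link is drawn as a single bond on both sides of the arrow. The step takes place inside one molecule, with no partner coming in or leaving. The product is neutral at every atom: C8 now bears the former H5 beside its own hydrogen as a methylene carbon, O1 has single bonds to C8 and B5, and B5 bears two hydrogens and O1.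

Geometries from B3LYP-D3(BJ)/def2-SVP; on them electronic energies in the gas phase, barriers from the reactant at its lowest located minimum. At B3LYP-D3(BJ)/def2-SVP this step's barrier is 17.1 kcal/mol, at ωB97M-V/def2-TZVP 15.2 kcal/mol: a move by -1.9 kcal/mol. In its class, 30 steps computed alike, the same change comes to -1.6 kcal/mol in the median and to between -2.8 kcal/mol and -0.9 kcal/mol in eight of ten: this step lies inside that span. The barrier at B3LYP-D3(BJ)/def2-SVP with the class's median added came within 1.2 kcal/mol of the barrier at ωB97M-V/def2-TZVP in eight of ten or more of these steps: allow for as much on a next step of the class. Tried on this step: 15.5 kcal/mol expected, 15.2 kcal/mol found at ωB97M-V/def2-TZVP: off by 0.3 kcal/mol, inside the allowance.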